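I start with what is drawn. The formyl member is `O=C[C:1](=[CH2:3])[CH2:5][S:7][C:6]#[N:9]>>O=C[C:1]([CH2:3][N:9]=[C:6]=[S:7])=[CH2:5]`. The phenoxy member is `c1ccc(O[C:1](=[CH2:3])[CH2:5][S:7][C:6]#[N:9])cc1>>c1ccc(O[C:1]([CH2:3][N:9]=[C:6]=[S:7])=[CH2:5])cc1`. Sulfur S7 sits on the methylene end C5 and carries the cyano carbon C6. The other end, C3, is doubly bonded to C1. N9-C3 forms and S7-C5 breaks. C1-C3 drops to a single bond, C6-N9 drops from a triple to a double bond, and C5-C1 and C6-S7 rise to double bonds. The reacting atoms C3, C1, C5, S7, C6 and N9 form a ring of six atoms at the transition state.

Only the group on C1 differs: formyl in one member, phenoxy in the other. C1 itself neither forms nor breaks a bond as drawn. It stands next to C3 and C5, the two carbons that do.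

From the structures alone, one would expect charge to separate at the transition state. The forecaster reasoned that sulfur would leave with a share of negative charge. The allyl part should take on positive character. The formyl group should pull density from that framework and lift the barrier. The forecaster thought that the oxygen lone pair of the phenoxy group should feed the alkene and support the positive charge, but was probably mistaken about that support: an allyl cation carries its charge on the end carbons, and the oxygen sits on the central one. The forecaster judged that a group at this central carbon would have a real effect on the barrier. The forecaster concluded that the phenoxy member would have the lower barrier by a definite gap.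

Now I turn to the calculation: barriers are counted from the reactant at its lowest located minimum; unless something else is named they are given in electronic energy, in the gas phase, at ωB97M-V/def2-TZVP//B3LYP-D3(BJ)/def2-SVP. The blind forecast that the phenoxy member would have the lower barrier does not hold: the barrier in electronic energy above the reactant at its lowest located minimum at ωB97M-V/def2-TZVP//B3LYP-D3(BJ)/def2-SVP in the gas phase for the phenoxy member, 30.4 kcal/mol, is higher than that for the formyl member, 27.9 kcal/mol. On the size of the gap, the blind forecast of 2.0 kcal/mol for the gap by which the phenoxy member would lie below the other, both barriers taken in electronic energy above the reactant at its lowest located minimum at ωB97M-V/def2-TZVP//B3LYP-D3(BJ)/def2-SVP in the gas phase, came out 4.5 kcal/mol too large. From the formyl member to the phenoxy member, the barrier in electronic energy above the reactant at its lowest located minimum at ωB97M-V/def2-TZVP//B3LYP-D3(BJ)/def2-SVP in the gas phase of the phenoxy member lies 2.5 kcal/mol above that of the formyl member.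

Next I look inside each transition state. By bond order is meant the Wiberg bond order in the IAO basis, at B3LYP-D3(BJ)/def2-SVP. I ask about the breaking bond now. The share of its change in bond order that S7-C5 has made at the transition state of the phenoxy member, 67%, is larger than that at the transition state of the formyl member, 60%. Then I turn to the forming bond, N9-C3, and to the mean of the two. The two members are about the same in the mean share of their change in bond order that the two forming and breaking bonds have made and the share of its change in bond order that N9-C3 has made, all at the transition state. I check each member on its own. At the transition state of the formyl member, S7-C5 is further along than N9-C3, and at the transition state of the phenoxy member, S7-C5 is further along than N9-C3.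

How evenly do the two bonds change? The synchronicity at the transition state of the phenoxy member, 0.67, is smaller than that at the transition state of the formyl member, 0.76. Where on the path does the saddle point sit? The transition state is central in both members.

Where does the step end? The reaction energy in electronic energy between the reactant and the product, each at its lowest located minimum at ωB97M-V/def2-TZVP//B3LYP-D3(BJ)/def2-SVP in the gas phase for the formyl member, -1.9 kcal/mol, is higher than that for the phenoxy member, -4.1 kcal/mol.

I have one comparison left, at the level of the geometries. The barrier in electronic energy above the reactant at its lowest located minimum at B3LYP-D3(BJ)/def2-SVP in the gas phase for the formyl member, 20.1 kcal/mol, is lower than that for the phenoxy member, 21.4 kcal/mol.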